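Which groups sit at the reacting atoms of this step, and which bonds change?

Let us read it from the drawing: `C1C[N+:4]([O-:2])=[CH:6]C1.C/[CH:1]=[CH:7]/[N+](=O)[O-]>>C[C@H:1]1[O:2][N:4]2CCC[C@@H:6]2[C@@H:7]1[N+](=O)[O-]`. As drawn, from left to right, this step is a 1,3-dipolar cycloaddition of a nitrone to an alkene.

On the left stand two molecules. The nitrone `[O-:2][N+:4]1=[CH:6]CCC1` is a five-membered ring in which N4 and C6 are joined by a double bond. N4 bears a formal positive charge and holds O2, which bears a formal negative charge. C6 carries one hydrogen and a ring methylene group, and a second ring methylene group sits on N4. The alkene `C/[CH:1]=[CH:7]/[N+](=O)[O-]` is drawn trans: C1 carries a methyl group and one hydrogen, and C7 carries a nitro group and one hydrogen.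

On the right stands one molecule, `C[C@H:1]1[O:2][N:4]2CCC[C@@H:6]2[C@@H:7]1[N+](=O)[O-]`. Its new five-membered ring of O2, C1, C7, C6 and N4 shares the C6-N4 bond with the ring of the nitrone. Two bonds form: C6-C7 joins the ring carbon of the nitrone to the carbon bearing the nitro group, and O2-C1 joins the oxygen to the carbon bearing the methyl group. C6-N4 drops to a single bond, and C7-C1 drops to a single bond. The formal charges on N4 and O2 are gone in the product. C1, C6 and C7 are stereocentres as drawn.

One set of geometries, optimised at B3LYP-D3(BJ)/def2-SVP, serves both levels; each reaction energy is taken between the separate, relaxed molecules of the two sides; electronic energies in the gas phase are used throughout. This step's reaction energy is -31.5 kcal/mol at M06-2X/def2-TZVP and -33.2 kcal/mol at ωB97M-V/def2-TZVP, a shift of -1.7 kcal/mol. In this class, with 482 steps counted, the shift has a median of -1.6 kcal/mol, eight of ten from -2.5 kcal/mol to -0.8 kcal/mol; among those counted, this step lies inside that span. For a further step of this class, the class's rule gives its reaction energy at ωB97M-V/def2-TZVP as the one at M06-2X/def2-TZVP less 1.6 kcal/mol, give or take 0.9 kcal/mol (how far the span above reaches from its median); the margin is on the shift between the two levels alone, not on how accurate either level is. Applied to this step, the rule turns -31.5 kcal/mol into -33.1 kcal/mol (less 1.6 kcal/mol), against -33.2 kcal/mol at ωB97M-V/def2-TZVP; the difference, 0.1 kcal/mol, is inside the margin.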